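Look at the two partners in `CC(=O)O[c:1]1nc[cH:8][n:2][n:9]1.COC(=O)C[C:6]#[CH:7]>>COC(=O)C[c:6]1[c:1](OC(C)=O)nc[cH:8][cH:7]1.[N:2]#[N:9]`. The ring partner is a triazine: six ring atoms, three of them nitrogen. An acetate group hangs on C1 through its oxygen, and C1 stands between N9 and the ring nitrogen that carries no label. C8 carries a hydrogen and sits next to N2, and N2 and N9 are bonded to each other. The alkyne has a hydrogen on C7, and on C6 a methylene that leads to a methyl ester.

Reading across the arrow, two bonds form, C1-C6 and C8-C7, and two break, C1-N9 and N2-C8. N2 and N9 leave as dinitrogen. The new ring keeps the acetate on C1, carries the methylene and its ester on the neighbouring C6, and has a hydrogen on each of C7 and C8.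

The saddle point and the minima on both sides were optimised at B3LYP-D3(BJ)/def2-SVP in the gas phase. As drawn, from left to right, this step is a Diels-Alder reaction of a triazine or pyridazine with an alkyne in which dinitrogen leaves in the same kinetic step. From the saddle point the path followed at this level leads down to the aromatic ring and dinitrogen and passes the bicyclic adduct's geometry without stopping at a minimum.

Someone planning this reaction wants two things from the calculation. How high is the barrier, and how much does that number depend on the level chosen? Every other level here is a single point on those same geometries.

For what comes next, what follows is electronic energy at B3LYP-D3(BJ)/def2-SVP in the gas phase, with each barrier counted from the separated molecules, wherever nothing else is named. The geometry's own level puts the step at a barrier of 17.2 kcal/mol at B3LYP-D3(BJ)/def2-SVP in the gas phase, in electronic energy, above the separated molecules. Beside it stands a reaction energy of -105.6 kcal/mol at B3LYP-D3(BJ)/def2-SVP in the gas phase, in electronic energy, between the separate, relaxed molecules of the two sides.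

What becomes of the number once the dispersion term is taken away? Next comes the same combination with that term left out, at a barrier of 29.3 kcal/mol at B3LYP/def2-SVP//B3LYP-D3(BJ)/def2-SVP in the gas phase, in electronic energy, above the separated molecules. For the whole change the companion figure is a reaction energy of -98.9 kcal/mol at B3LYP/def2-SVP//B3LYP-D3(BJ)/def2-SVP in the gas phase, in electronic energy, between the separate, relaxed molecules of the two sides. At B3LYP-D3(BJ)/def2-SVP, in electronic energy, the D3(BJ) dispersion term lowers the barrier, counted from the separated molecules, by 12.1 kcal/mol.

What does a change of basis set alone do? The single point on the same saddle point brings a barrier of 23.1 kcal/mol at B3LYP-D3(BJ)/def2-TZVP//B3LYP-D3(BJ)/def2-SVP in the gas phase, in electronic energy, above the separated molecules. The overall change stands at a reaction energy of -102.9 kcal/mol at B3LYP-D3(BJ)/def2-TZVP//B3LYP-D3(BJ)/def2-SVP in the gas phase, in electronic energy, between the separate, relaxed molecules of the two sides. From B3LYP-D3(BJ)/def2-SVP to B3LYP-D3(BJ)/def2-TZVP//B3LYP-D3(BJ)/def2-SVP the barrier, counted from the separated molecules, rises by 5.9 kcal/mol; both barriers are in electronic energy in the gas phase.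

And another functional on that same basis set? Here the calculation arrives at a barrier of 19.6 kcal/mol at PBE0-D3(BJ)/def2-TZVP//B3LYP-D3(BJ)/def2-SVP in the gas phase, in electronic energy, above the separated molecules. Its figure for the whole change is a reaction energy of -103.1 kcal/mol at PBE0-D3(BJ)/def2-TZVP//B3LYP-D3(BJ)/def2-SVP in the gas phase, in electronic energy, between the separate, relaxed molecules of the two sides. From B3LYP-D3(BJ)/def2-SVP to PBE0-D3(BJ)/def2-TZVP//B3LYP-D3(BJ)/def2-SVP the barrier, counted from the separated molecules, rises by 2.4 kcal/mol; both barriers are in electronic energy in the gas phase.

A third functional on that basis set comes to a barrier of 23.6 kcal/mol at ωB97M-V/def2-TZVP//B3LYP-D3(BJ)/def2-SVP in the gas phase, in electronic energy, above the separated molecules. Alongside it we have a reaction energy of -106.0 kcal/mol at ωB97M-V/def2-TZVP//B3LYP-D3(BJ)/def2-SVP in the gas phase, in electronic energy, between the separate, relaxed molecules of the two sides. From B3LYP-D3(BJ)/def2-SVP to ωB97M-V/def2-TZVP//B3LYP-D3(BJ)/def2-SVP the barrier, counted from the separated molecules, rises by 6.4 kcal/mol; both barriers are in electronic energy in the gas phase.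

The last level differs in both functional and basis set, and it stands at a barrier of 24.9 kcal/mol at ωB97X-D/6-311+G(d,p)//B3LYP-D3(BJ)/def2-SVP in the gas phase, in electronic energy, above the separated molecules. With it goes a reaction energy of -105.1 kcal/mol at ωB97X-D/6-311+G(d,p)//B3LYP-D3(BJ)/def2-SVP in the gas phase, in electronic energy, between the separate, relaxed molecules of the two sides. From B3LYP-D3(BJ)/def2-SVP to ωB97X-D/6-311+G(d,p)//B3LYP-D3(BJ)/def2-SVP the barrier, counted from the separated molecules, rises by 7.7 kcal/mol; both barriers are in electronic energy in the gas phase.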